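`C[CH2:6][OH:2].FC(F)(F)[C:5](C1OCCO1)=[O:9]`

We change one thing here: the group on C5. The 1,3-dioxolan-2-yl member is drawn as `C[CH2:6][OH:2].FC(F)(F)[C:5](C1OCCO1)=[O:9]>>C[CH:6]=[O:2].FC(F)(F)[C@H:5](C1OCCO1)[OH:9]`. Its carbonyl partner is `FC(F)(F)[C:5](C1OCCO1)=[O:9]`, and C5 carries the trifluoromethyl group and the 1,3-dioxolan-2-yl group. In the 2-pyridyl member, that ring gives way to a pyridine ring, and the partner becomes `FC(F)(F)[C:5](c1ccccn1)=[O:9]`. The other molecule, `CCO`, stays the same in both.

Let us look at the two rings for a moment. The dioxolane ring has five atoms, two of them oxygen, and it is attached through the carbon between those oxygens. The pyridine ring has six atoms, one of them nitrogen, and it is attached through the carbon next to that nitrogen.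

Now we follow the reacting atoms. The drawing has H6 passing from C6 to C5 and H2 passing from O2 to O9. H6-C5 and H2-O9 form; H6-C6 and O2-H2 break. C6-O2 rises to a double bond, and C5-O9 drops to a single bond. The varied group stands directly on C5, an atom that gains a bond.

That leaves us with some open questions. What does the swap do to the barrier? How do the two pairs of bonds stand at each transition state? Where does each reaction end?

We start with the energies. Here the level is ωB97M-V/def2-TZVP//B3LYP-D3(BJ)/def2-SVP in the gas phase, energies are told in electronic energy and a barrier is measured from the separated molecules, save where something else is named. Turning to the swap on C5, from the 1,3-dioxolan-2-yl member to the 2-pyridyl member the barrier in electronic energy above the separated molecules at ωB97M-V/def2-TZVP//B3LYP-D3(BJ)/def2-SVP in the gas phase goes up by 4.8 kcal/mol, from 20.1 kcal/mol to 24.9 kcal/mol.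

Next we go to the transition states, one pair of bonds at a time. By bond order is meant the Wiberg bond order in the IAO basis, by charge the IAO charge, at B3LYP-D3(BJ)/def2-SVP. The group stands on C5. We therefore take H6-C6 and H6-C5 as the pair to ask about next. How far has each come? In the calculation, H6-C6 and H6-C5 are about equally far along at the transition state of the 1,3-dioxolan-2-yl member. For the partner reaction, at the transition state of the 2-pyridyl member, H6-C6 and H6-C5 are about equally far along.

O9 is bonded to C5, and H2 arrives there from O2. For this second pair, at the transition state of the 1,3-dioxolan-2-yl member, H2-O9 and O2-H2 are about equally far along. The pyridine ring gives the matching result: at the transition state of the 2-pyridyl member, H2-O9 and O2-H2 are about equally far along.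

Where does each saddle point stand on its path? The transition state is central in both members. Setting the two saddle points side by side, the two members are about the same in the mean share of their change in bond order that the four forming and breaking bonds have made, the charge on H6, the charge on C6, the charge on O2, the charge on H2, the charge on C5, the charge on O9 and the synchronicity, all at the transition state.

Now the end of the path. Both reactions give `CC=O`, along with `O[C@@H](C1OCCO1)C(F)(F)F` in one case and `O[C@@H](c1ccccn1)C(F)(F)F` in the other. Comparing the two ends, the reaction energy in electronic energy between the separate, relaxed molecules of the two sides at ωB97M-V/def2-TZVP//B3LYP-D3(BJ)/def2-SVP in the gas phase for the 1,3-dioxolan-2-yl member, -12.3 kcal/mol, is lower than that for the 2-pyridyl member, -9.3 kcal/mol.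

We close on the geometry's own level, where the barrier in electronic energy above the separated molecules at B3LYP-D3(BJ)/def2-SVP in the gas phase for the 2-pyridyl member, 15.9 kcal/mol, is higher than that for the 1,3-dioxolan-2-yl member, 10.0 kcal/mol.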